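Let us begin with what the forecaster had on the board: the structures, the bonds that change, the level, the medium and the question asked. No number of the calculation was in front of it, neither a length nor a charge nor an energy.

Here is the step as we draw it: `COC(=O)c1ccc([C@@H:6]2[CH:3]=[CH:5][CH2:1][S@@:8](=O)[O:4]2)cc1>>COC(=O)c1ccc(/[CH:6]=[CH:3]\[CH:5]=[CH2:1])cc1.O=[S:8]=[O:4]`. Let us read the left side slowly. The ring holds six atoms: C6, C3, C5, C1, S8 and O4, in that sequence around the ring. C6 carries a hydrogen and a benzene ring, and that benzene ring bears a methyl ester group at the para position. C3 and C5 share the ring's double bond, C1 is a methylene group, and S8 carries one further oxygen outside the ring. On the right side we find an open chain and sulfur dioxide. Two bonds break, C1-S8 and C6-O4. C1-C5 and C3-C6 rise to double bonds, and C5-C3 drops to a single bond. O4-S8 rises to a double bond as well. The step drawn here, read from left to right, is a retro-hetero-Diels-Alder loss of sulfur dioxide from a sultine to a diene.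

What did the forecaster make of this? It reasoned that the carbon-sulfur bond to a sulfinyl sulfur was long and weak. It judged that the carbon-oxygen bond at C6 was benzylic, so that the aryl ring would help its stretching. The para ester group should temper that help slightly. The forecaster argued that the diene would gain conjugation with the aryl ring as the bonds stretched. It thought sulfur dioxide a very good leaving fragment. The forecaster concluded that all this should keep the barrier under what an all-carbon ring would need.

For the two lengths, the forecaster reasoned that the weaker carbon-sulfur bond should be the more extended at the transition state. It expected C6-O4 to be stretched somewhat less. The forecaster pictured both bonds as substantially but not completely broken at the saddle point, and it expected only a mild enthalpy cost for the whole step. It concluded that the transition state should stand at a central position on the path.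

Now we open the calculation. The transition state it finds is the endo one, and its reacting atoms form a ring of six atoms. The path has a single stage, and the saddle point carries a single imaginary frequency of 351i cm-1.

Take the carbon-sulfur bond. The optimised reactant has C1-S8 measuring 1.85 Å at the reactant end of the path, and the saddle point has C1-S8 measuring 2.23 Å at the transition state. The forecast of 2.45 Å for C1-S8 came out 0.22 Å too long.

Now the carbon-oxygen bond, on the other side of the ring. The reactant has C6-O4 measuring 1.44 Å at the reactant end of the path, and the saddle point shows C6-O4 measuring 2.01 Å at the transition state. The forecast of 2.05 Å for C6-O4 came out 0.04 Å too long, which counts as a hit. But the guess that C1-S8 would be the more stretched of the two does not hold: C6-O4 has lengthened more. Turning to the motion along the mode that leads through the saddle point, of the stretching of the two breaking bonds in the imaginary mode, C1-S8 makes up 32%.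

Lengths give us one ruler, and for a second one, bond orders are Wiberg bond orders in the IAO basis and charges are IAO charges, at B3LYP-D3(BJ)/def2-SVP. The bond order of C1-S8 at the transition state, 0.44, is larger than that of C6-O4, 0.36. Around the rest of the ring the same structure has C1-C5 with a bond order of 1.34 at the transition state, C3-C6 with a bond order of 1.34 and C5-C3 with a bond order of 1.50. Toward the departing sulfur dioxide we find O4-S8 with a bond order of 1.09. How far have the two breaking bonds come? C1-S8 stands at 50% of its change in bond order, and C6-O4 stands at 62% of its change in bond order. On average the two breaking bonds stand at 56% of their change in bond order. The blind forecast that the transition state would be central holds: this is a central transition state.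

We can also look at the two atoms of the carbon-oxygen bond. In the reactant we read -0.57 e on O4 at the reactant end of the path and 0.07 e on C6. The saddle point has -0.71 e on O4 at the transition state and 0.01 e on C6.

That leaves the energies, and we fix our terms on the board: barriers are counted from the minimum at the reactant end of the path; unless something else is named they are given in enthalpy, in the gas phase, at ωB97M-V/def2-TZVP//B3LYP-D3(BJ)/def2-SVP. Between the two ends of the path lies a reaction energy of 5.7 kcal/mol in enthalpy between the minima at the two ends of the path at ωB97M-V/def2-TZVP//B3LYP-D3(BJ)/def2-SVP in the gas phase.

What does a surrounding medium do to the climb? Going from the gas phase to the SMD (solvation model based on density) continuum model of toluene at B3LYP-D3(BJ)/def2-SVP, in electronic energy, moves the barrier, counted from the reactant at its lowest located minimum, by 0.3 kcal/mol, which counts as about the same. Going from the gas phase to the SMD (solvation model based on density) continuum model of acetonitrile at B3LYP-D3(BJ)/def2-SVP, in electronic energy, moves the barrier, counted from the reactant at its lowest located minimum, by 0.6 kcal/mol, which counts as about the same.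

Now the height itself, method by method: the barrier in enthalpy above the minimum at the reactant end of the path in the gas phase, always with the saddle point and the minima on both sides as optimised at B3LYP-D3(BJ)/def2-SVP, comes to 18.7 kcal/mol at B3LYP-D3(BJ)/def2-SVP, 14.0 kcal/mol at B3LYP-D3(BJ)/def2-TZVP, 24.1 kcal/mol at PBE0-D3(BJ)/def2-SVP, 27.3 kcal/mol at ωB97X-D/def2-SVP and 24.5 kcal/mol at ωB97M-V/def2-TZVP. The blind forecast of 17.0 kcal/mol for the barrier in enthalpy above the minimum at the reactant end of the path at ωB97M-V/def2-TZVP//B3LYP-D3(BJ)/def2-SVP in the gas phase came out 7.5 kcal/mol too low.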